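Notes to self on one cycloaddition, `CO[C:3]1=[CH:5][CH:9]=[CH:1]C1.N#C/[CH:8]=[CH:7]\C#N>>CO[C@:3]12C[C@H:1]([CH:9]=[CH:5]1)[C@@H:7](C#N)[C@H:8]2C#N`. Start with what sits where. In `CO[C:3]1=[CH:5][CH:9]=[CH:1]C1` the methoxy group is on C3, and C1 carries only a hydrogen; both are joined to the ring's methylene carbon. In `N#C/[CH:8]=[CH:7]\C#N` each of C7 and C8 bears one cyano group. The new bonds are C3-C8 and C1-C7. C3-C5 drops to a single bond, C9-C1 drops to a single bond, C8-C7 drops to a single bond, and C5-C9 rises to a double bond. The reacting atoms form a ring of six at the transition state, and this is the exo path.

The forecaster reasoned that the methoxy group pushes up the diene's filled frontier orbital while the cyano groups pull down the empty one of the partner. It thought that a cyclic diene already has the reactive shape and would pay nothing to reach it. The exo approach was expected to cost something extra, though the barrier should stay low for a cycloaddition. For the reaction energy, the forecaster argued that trading two pi bonds for two sigma bonds should release a lot, and that the bicyclic skeleton and the lost conjugation of the cyano groups would take some of it back.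

Convention for my numbers: what follows is electronic energy at ωB97M-V/def2-TZVP on geometries from B3LYP-D3(BJ)/def2-SVP in the gas phase wherever nothing else is named, with each barrier counted from the separated molecules. For the saddle point the calculation gives a barrier of 9.6 kcal/mol in electronic energy above the separated molecules at ωB97M-V/def2-TZVP//B3LYP-D3(BJ)/def2-SVP in the gas phase. On that height, the blind forecast of 12.0 kcal/mol for the barrier in electronic energy above the separated molecules at ωB97M-V/def2-TZVP//B3LYP-D3(BJ)/def2-SVP in the gas phase lies 2.4 kcal/mol over the calculated value. The blind forecast of -31.0 kcal/mol for the reaction energy in electronic energy between the separate, relaxed molecules of the two sides at ωB97M-V/def2-TZVP//B3LYP-D3(BJ)/def2-SVP in the gas phase lies 2.8 kcal/mol under the calculated value.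

Now the kinds of energy, one after another. With zero-point energy, going from electronic energy to electronic energy with zero-point energy at B3LYP-D3(BJ)/def2-SVP in the gas phase raises the barrier, counted from the separated molecules, by 1.6 kcal/mol. Next, going from electronic energy to enthalpy at B3LYP-D3(BJ)/def2-SVP in the gas phase moves the barrier, counted from the separated molecules, by 1.0 kcal/mol, which counts as about the same. The free energy of activation is the free energy of the saddle point minus that of the starting molecules, thermal and entropy terms included. Here the result is a barrier of 24.1 kcal/mol in free energy (harmonic, 1 atm) above the separated molecules at ωB97M-V/def2-TZVP//B3LYP-D3(BJ)/def2-SVP in the gas phase. Treating the low modes differently leaves a barrier of 24.5 kcal/mol in free energy (low modes after Grimme, 1 atm) above the separated molecules at ωB97M-V/def2-TZVP//B3LYP-D3(BJ)/def2-SVP in the gas phase. Changing the standard state as well yields a barrier of 22.6 kcal/mol in free energy (low modes after Grimme, 1 M) above the separated molecules at ωB97M-V/def2-TZVP//B3LYP-D3(BJ)/def2-SVP in the gas phase.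

Then the level of theory: keeping the structures of the saddle point and of the minima on both sides as B3LYP-D3(BJ)/def2-SVP gave them, the barrier in electronic energy above the separated molecules in the gas phase is 4.5 kcal/mol at B3LYP-D3(BJ)/def2-SVP, 14.5 kcal/mol at B3LYP/6-31G(d), 11.1 kcal/mol at ωB97X-D/def2-TZVP and 9.6 kcal/mol at ωB97M-V/def2-TZVP. Against the geometry's own level, in electronic energy in the gas phase, the change from B3LYP-D3(BJ)/def2-SVP to B3LYP/6-31G(d)//B3LYP-D3(BJ)/def2-SVP raises the barrier, counted from the separated molecules, by 10.0 kcal/mol. Likewise, in electronic energy in the gas phase, the change from B3LYP-D3(BJ)/def2-SVP to ωB97X-D/def2-TZVP//B3LYP-D3(BJ)/def2-SVP raises the barrier, counted from the separated molecules, by 6.6 kcal/mol.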